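Student: How does the four-membered ring of this trifluoromethyl ketone come open, and how high is the climb on the way?

Tutor: Let us take it slowly and start at the reactant end of the path, where every bond stands as drawn. Here is the whole step, with the reacting atoms labelled: `C[C@H:3]1[CH:2]=[C:4](C(=O)C(F)(F)F)[O:6]1>>C/[CH:3]=[CH:2]/[C:4](C(=O)C(F)(F)F)=[O:6]`. The step drawn here, read from left to right, is a four-electron ring opening of a 2H-oxete.

Read the left side with care. The ring holds four atoms: O6, C3, C2 and C4. C3 carries a methyl group and one hydrogen, and it is a stereocentre. C2 carries one hydrogen and is joined to C4 by the double bond of the ring. C4 bears the ring oxygen O6 and, outside the ring, a carbonyl group whose carbon carries the trifluoromethyl group. That carbonyl group and its trifluoromethyl group look the same on both sides of the arrow.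

Now read the right side. The ring is gone. An open chain runs from the methyl group through C3 and C2 to C4, and O6 is a carbonyl oxygen on C4, next to the carbonyl group that was there all along.

Count what has to happen, bond by bond. O6-C3 breaks, and it is the one bond that does. O6-C4 rises to a double bond. C2-C3 rises to a double bond. C4-C2 drops to a single bond. No pair of atoms is newly joined.

Two conventions will help us along the path. For all that comes, energies are given in electronic energy at B3LYP-D3(BJ)/def2-SVP in the gas phase, unless something else is named, and a barrier is counted from the minimum at the reactant end of the path. Likewise, the bond orders are of Wiberg's kind, in the IAO basis.

Keep your eye on O6-C3, the ring bond that breaks. At 3% of the stretch of the path in which the bonds change the electronic energy at B3LYP-D3(BJ)/def2-SVP in the gas phase is 11.7 kcal/mol above the minimum at the reactant end of the path, with O6-C3 at 1.63 Å (bond order 0.84).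

Where does the transition state lie? The transition state comes at 51% of the stretch of the path in which the bonds change. Judged by how far the bond changes have come, the transition state is central.

And how high is that point? The computed path has a barrier of 23.1 kcal/mol in electronic energy above the minimum at the reactant end of the path at B3LYP-D3(BJ)/def2-SVP in the gas phase. Beside it stands a barrier of 25.8 kcal/mol in electronic energy above the minimum at the reactant end of the path at ωB97M-V/def2-TZVP//B3LYP-D3(BJ)/def2-SVP in the gas phase.

How far along does the change in O6-C3 run? O6-C3 is half changed at 53% of the stretch of the path in which the bonds change.

How many stages does the path have? The path has a single stage.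

Now turn back to the two atoms O6 and C3. At 99% of the stretch of the path in which the bonds change the electronic energy at B3LYP-D3(BJ)/def2-SVP in the gas phase is 9.8 kcal/mol above the minimum at the reactant end of the path, with O6-C3 at 2.31 Å (bond order 0.13). At 99% of that stretch the path is not yet at its end: the energy there lies 35.3 kcal/mol above the minimum at the product end of the path. The calculation gives a -25.5 kcal/mol reaction energy in electronic energy between the minima at the two ends of the path at B3LYP-D3(BJ)/def2-SVP in the gas phase.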